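`COC(=O)[C:8](C#N)=[N+:9]=[N-:3].C[C:5]#[C:4]C=O`

Start with what sits on the reacting atoms. C8 of the diazo compound carries two groups, a methyl ester and a cyano group, and its third neighbour is N9, the middle atom of the nitrogen chain, with the formal plus charge; N3 stands at the end of that chain with the formal minus charge. The alkyne has four carbons: C5 carries a methyl group, C4 carries an aldehyde group, and the triple bond joins the two. Neither alkyne carbon bears a hydrogen, and C8 bears none either. The step as drawn is `COC(=O)[C:8](C#N)=[N+:9]=[N-:3].C[C:5]#[C:4]C=O>>COC(=O)[C@@:8]1(C#N)[N:9]=[N:3][C:5](C)=[C:4]1C=O`. The step drawn here, read from left to right, is a 1,3-dipolar cycloaddition of a diazo compound to an alkyne.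

Two bonds form. C8 bonds to C4, the alkyne carbon with the aldehyde group, and N3 bonds to C5, the alkyne carbon with the methyl group. The carbon end of the diazo compound thus goes to one end of the triple bond and its nitrogen end to the other. At the saddle point the reacting atoms C8, N9, N3, C5 and C4 form a ring of five atoms. C8-N9 drops to a single bond. C4-C5, a triple bond on the left of the arrow, is a double bond on the right. N9 and N3 are drawn with a double bond on both sides of the arrow, and their formal charges are gone in the product.

The product `COC(=O)[C@@:8]1(C#N)[N:9]=[N:3][C:5](C)=[C:4]1C=O` has a new ring of five atoms, closed by the new bonds C8-C4 and N3-C5. C8 now bears four neighbours: the ester, the cyano group, N9 and C4. C4 bears the aldehyde group, and C5 bears the methyl group.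

Both barriers are electronic energies in the gas phase, counted from the separated molecules, on geometries from B3LYP-D3(BJ)/def2-SVP. The barrier of this step: 22.3 kcal/mol at M06-2X/def2-TZVP; 20.1 kcal/mol at ωB97M-V/def2-TZVP; the move, -2.2 kcal/mol. The class's own record, 226 steps computed alike: a median move of -1.9 kcal/mol, eight of ten from -2.4 kcal/mol to -1.4 kcal/mol: this step lies inside that span. Add the class's median to a barrier at M06-2X/def2-TZVP: in eight of ten or more of these steps the sum lay within 0.5 kcal/mol of the barrier at ωB97M-V/def2-TZVP; on a next step of the class allow for as much. This step's own sum, 20.4 kcal/mol, misses its barrier at ωB97M-V/def2-TZVP by 0.3 kcal/mol: within the allowance.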